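How high is the barrier when the furan adds to this substrate, and how long are the two new carbon-carbon bonds at the transition state?

Let us look at the drawing before anything else: `c1(/[CH:2]=[CH:1]/C(=O)c2cccs2)cc(OC)ccc1OC.[cH:5]1o[cH:7][cH:3][cH:8]1>>c1sc(cc1)C(=O)[C@@H:1]1[C@@H:7]2[CH:3]=[CH:8][C@@H:5](O2)[C@H:2]1c1cc(OC)ccc1OC`. Take the substrate on the left. C2 and C1 are joined by a double bond. C2 carries the dimethoxyphenyl ring, and C1 carries the carbonyl group, whose carbon also bears a thiophene ring. The furan is a five-membered ring with one oxygen. In it, C5 and C7 are the carbons bonded to the oxygen, and C8 and C3 complete the ring between them. Now read the product. C2-C5 and C1-C7 form, C2-C1 falls to a single bond, and C8-C3 is drawn as a double bond. The oxygen remains bonded to C5 and C7, and it forms a bridge between them.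

The drawing shows a Diels-Alder reaction.

Before any calculation, a forecaster tried to reason this out. The forecaster was shown the drawings, the changing bonds, the method and the questions, but no number. The forecaster reasoned that the furan would be a poor diene because it would have to give up the stabilisation of its ring. The forecaster judged the substrate a modest partner. It argued that conjugation with the thiophene ring would lower the pull of the ketone. The dimethoxyphenyl group was thought to lose its conjugation with the alkene. The forecaster inferred a barrier from these costs.

For the geometry, the forecaster reasoned that the ketone would make C2 the electrophilic end of the alkene. It expected C5 to bond to C2 first. The forecaster pictured charge moving from the furan into the enone. It concluded that C2-C5 should be the shorter distance and C1-C7 the longer one. The forecaster argued that the donor aryl group would make C2 less electrophilic and harder to approach. That should keep the unevenness moderate.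

Now we can turn to the calculation.

The source of both energies and geometries is OrbMol v2, a neural network potential. The potential stands in for ωB97M-V/def2-TZVPD. A small network taught on related steps at the potential's target DFT level corrected both geometries and energies.

Counting starts at the partners' complex, with gas-phase electronic energy.

For this step, the calculation arrives at a 24.0 kcal/mol barrier. The blind guess of 28.0 kcal/mol for the barrier lay 4.0 kcal/mol too high. The step as a whole comes with a reaction energy of -3.9 kcal/mol between the minima at either end. The start is one located arrangement of the partners, in one conformer, which need not be the lowest.

Next, let us look at the bonds themselves. GFN2-xTB provided charges and Wiberg bond orders. The two new bonds appear as C2-C5 with a bond order of 0.44 at the transition state and C1-C7 with a bond order of 0.31. The alkene of the substrate shows C2-C1 with a bond order of 1.36. The furan ring shows C5-C8 with a bond order of 1.27, C8-C3 with a bond order of 1.56 and C3-C7 with a bond order of 1.31.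

Lengths come last, and the product gives us a reference for them. It has a C2-C5 separation of 1.57 Å at the path's product end and C1-C7 at 1.57 Å at the product end. The optimised saddle point shows a C2-C5 separation of 1.99 Å. The forecast of 2.10 Å for C2-C5 ended up 0.11 Å too long. Across the ring from that bond stands C1-C7 at 2.21 Å at the saddle point. The guess of 2.38 Å for C1-C7 lay 0.17 Å too long. The carbonyl group on the alkene lies under the diene (endo), and the other approach is not told here.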